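`CCOC(=O)[C:7]1=[C:1](C)[N:4](C)[C:3](=[O:5])[C:2]1=[O:9]`

I read the drawing first. An ester group sits on C7. A methyl group sits on C1, and another sits on N4. C7 is double-bonded to C1 in a five-membered ring. N4 is bonded to C1 and to C3. C3 carries O5 and C2 carries O9, so the ring holds two neighbouring carbonyl groups. C2 closes the ring back to C7.

I write the step down: `CCOC(=O)[C:7]1=[C:1](C)[N:4](C)[C:3](=[O:5])[C:2]1=[O:9]>>CCOC(=O)[C:7](/[C:1](C)=[N:4]/C)=[C:2]=[O:9].[C-:3]#[O+:5]`. The step drawn here, read from left to right, is a loss of carbon monoxide from a pyrrole-2,3-dione to an imidoylketene.

I count the changes. Two bonds break, N4-C3 and C3-C2, and both belong to C3. C3 leaves with O5, and C3-O5 rises to a triple bond. N4-C1 rises to a double bond. C2-C7 rises to a double bond. C7-C1 drops to a single bond.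

Now the forecaster's view, from the structures alone. The forecaster reasoned that a bond between two carbonyl carbons would be weak. It argued that the amide bond N4-C3 would be strengthened by the nitrogen lone pair. The forecaster concluded that C3-C2 would change before N4-C3. It pictured two stages passing through one saddle. It expected a late transition state with C3 already separated from C2. The forecaster thought that breaking the ring would cost real energy, and it guessed a figure for the barrier.

I walk the path now. The level is B3LYP-D3(BJ)/def2-SVP in the gas phase and the energies are given in electronic energy, unless something else is named; a barrier is counted from the minimum at the reactant end of the path. Bond orders are Wiberg bond orders in the IAO basis.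

Where does the transition state lie? The transition state comes at 58% of the stretch of the path in which the bonds change. I stop there and look at N4-C3 and C3-C2. At 58% of the stretch of the path in which the bonds change the electronic energy at B3LYP-D3(BJ)/def2-SVP in the gas phase is 48.1 kcal/mol above the minimum at the reactant end of the path, with N4-C3 at 2.09 Å (bond order 0.32), C3-C2 at 2.34 Å (0.20). The climb to this point comes to a barrier of 48.1 kcal/mol in electronic energy above the minimum at the reactant end of the path at B3LYP-D3(BJ)/def2-SVP in the gas phase. Beside it stands a barrier of 45.1 kcal/mol in electronic energy above the minimum at the reactant end of the path at ωB97M-V/def2-TZVP//B3LYP-D3(BJ)/def2-SVP in the gas phase.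

The height of the saddle: the blind forecast of 32.0 kcal/mol for the barrier in electronic energy above the minimum at the reactant end of the path at B3LYP-D3(BJ)/def2-SVP in the gas phase came out 16.1 kcal/mol too low. As for its place on the path, the blind forecast that the transition state would be late holds: judged by how far the bond changes have come, the transition state is late.

I take the two breaking bonds one at a time. N4-C3 reaches half of its change at 40% of the stretch of the path in which the bonds change. C3-C2 reaches half of its change at 40% of that stretch. The blind forecast that C3-C2 would change before N4-C3 along the path stays open: the calculation does not settle it. The forecast that the path would run in two stages does not hold: the path runs in one stage.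

I look once more at N4-C3 and C3-C2. At 100% of the stretch of the path in which the bonds change the electronic energy at B3LYP-D3(BJ)/def2-SVP in the gas phase is 42.8 kcal/mol above the minimum at the reactant end of the path, with N4-C3 at 2.50 Å (bond order 0.11), C3-C2 at 2.83 Å (0.02). The point at 100% of that stretch is not the path's end: its energy stands 5.0 kcal/mol above the minimum at the product end of the path. The calculation gives a reaction energy of 37.8 kcal/mol in electronic energy between the minima at the two ends of the path at B3LYP-D3(BJ)/def2-SVP in the gas phase. On the same geometries the more reliable ωB97M-V/def2-TZVP gives this step a reaction energy of +29.1 kcal/mol.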